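`Fc1cccc([C:2]([C:3]2=[C:4]([CH3:6])CCC2)=[O:8])c1>>Fc1cccc(/[C:2](=[C:3]2\CCC[C:4]2=[CH2:6])[OH:8])c1`

`COC[C:2](=[O:8])[C:3]1=[C:4]([CH3:6])CCC1>>COC/[C:2]([OH:8])=[C:3]1\CCC[C:4]1=[CH2:6]`

Each of the two reactions drawn here, read from left to right, is a [1,5] sigmatropic shift of hydrogen from a methyl group, cis to the carbonyl group, to the oxygen of an enone or enal, giving a dienol.

From one structure to the other, only the group on C2 changes: the 3-fluorophenyl member has a 3-fluorophenyl ring there, the methoxymethyl member a methoxymethyl group. The rest of the drawing is common to both. Each reactant is a ketone built on a cyclopentene, a ring of five carbons with one double bond. That ring double bond runs between C3 and C4. C3 carries the carbonyl carbon C2, which is double-bonded to O8. C4 carries the methyl carbon C6, and H6 is one of its hydrogens. As drawn, H6 passes from C6 to O8: the H6-C6 bond breaks and the H6-O8 bond forms. In the same step the double bonds shift along the chain: C6-C4 rises to a double bond, C4-C3 drops to a single bond, C3-C2 rises to a double bond and C2-O8 drops to a single bond. The varied group sits directly on C2, an atom of that chain, and its own bond to C2 is untouched. C2 is next to O8, which takes up H6. In the 3-fluorophenyl member the fluorine stands at the meta position of the ring, further off; in the methoxymethyl member a methylene links C2 to the ether oxygen. Each product is a dienol: C6 is a methylene end on C4, C2 is double-bonded to the ring carbon C3, and C2 carries the hydroxyl group of O8 and the former H6 beside the varied group.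

Both levels use one set of geometries, optimised at B3LYP-D3(BJ)/def2-SVP; electronic energy and the gas phase apply to every barrier here; at 1.0 kcal/mol or less a gap counts as too close to call; the two barriers have the same kind of zero: the reactant at its lowest located minimum.

For the 3-fluorophenyl member the barrier at B3LYP-D3(BJ)/def2-SVP is 28.1 kcal/mol, for the methoxymethyl member it is 29.3 kcal/mol, a gap of 1.2 kcal/mol with the 3-fluorophenyl member as the lower.

At ωB97M-V/def2-TZVP one finds a barrier of 31.8 kcal/mol for the 3-fluorophenyl member and of 32.0 kcal/mol for the methoxymethyl member: 0.2 kcal/mol apart, and so too close to call.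

From B3LYP-D3(BJ)/def2-SVP to ωB97M-V/def2-TZVP the 3-fluorophenyl member's barrier moves by +3.7 kcal/mol and the methoxymethyl member's by +2.7 kcal/mol; with its sign, as the methoxymethyl member's barrier less the 3-fluorophenyl member's, the gap reads +1.2 kcal/mol and then +0.2 kcal/mol: a move of 1.0 kcal/mol.

Across 148 counted pairs of 120 reactions in this class, 3.1 kcal/mol is the median size of a barrier's move and 0.3 kcal/mol that of a gap's; eight of ten gaps move by 0.7 kcal/mol or less; of the 54 pairs with a called gap at B3LYP-D3(BJ)/def2-SVP the order is the same at ωB97M-V/def2-TZVP for 39, the other way round for none and too close to call for 15; the class's count takes in this pair too.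

If a further pair of this class is in question, the gap at ωB97M-V/def2-TZVP is usually found within 0.7 kcal/mol of the gap at B3LYP-D3(BJ)/def2-SVP; the barriers themselves move at least twice as far: 3.1 kcal/mol in the median against 0.3 kcal/mol; these numbers leave aside how near either level comes to the truth.

Here the gap moves by 1.0 kcal/mol, which is beyond the allowance of 0.7 kcal/mol; and the order that is called at B3LYP-D3(BJ)/def2-SVP cannot be called at ωB97M-V/def2-TZVP.

How often such an estimate holds was counted on some computed cases of the class; for further cases it may hold less often.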